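`COc1ccccc1[SiH2:8][CH2:1][C:9]#[N:6]`

What stays the same in both reactions is the chain Si8, C1, C9, N6 and what happens to it, drawn here for the 2-methoxyphenyl member: `COc1ccccc1[SiH2:8][CH2:1][C:9]#[N:6]>>COc1ccccc1[SiH2:8][N:6]=[C:9]=[CH2:1]`. Si8 carries two hydrogens and an aryl ring, and it is bonded to the methylene carbon C1, which holds the cyano group, C9 triple-bonded to N6. Si8-C1 breaks and Si8-N6 forms in the same step, and silicon moves from carbon to the nitrogen end of the chain. The product has C1, C9 and N6 joined by two double bonds.

The one change is the aryl group on Si8. The other member is `[N:6]#[C:9][CH2:1][SiH2:8]c1cccc(C(F)(F)F)c1`. In the 2-methoxyphenyl member the ring has a methoxy group on the carbon next to the one bonded to Si8. In the 3-(trifluoromethyl)phenyl member the ring has a trifluoromethyl group with one ring carbon between it and the carbon bonded to Si8. The varied group thus stands on Si8 itself, an atom that gains one bond and loses another. What does this swap do to the barrier? What does it do to each of the two bonds at Si8? Where does the step end in each member?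

The barrier comes first. Unless the sentence names something else, read every energy as electronic energy at ωB97M-V/def2-TZVP on geometries from B3LYP-D3(BJ)/def2-SVP in the gas phase and every barrier as measured from the reactant at its lowest located minimum. From the 2-methoxyphenyl member to the 3-(trifluoromethyl)phenyl member the barrier in electronic energy above the reactant at its lowest located minimum at ωB97M-V/def2-TZVP//B3LYP-D3(BJ)/def2-SVP in the gas phase goes down by 4.8 kcal/mol, from 56.0 kcal/mol to 51.2 kcal/mol.

Now the two transition states, one bond at a time. Si8 is bonded to C1 in the reactant. How long is Si8-C1 at the saddle point? Si8-C1 at the transition state of the 2-methoxyphenyl member, 2.43 Å, is longer than that bond at the transition state of the 3-(trifluoromethyl)phenyl member, 2.39 Å.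

And what of the bond being made? The calculation has an Si8-N6 distance of 2.26 Å at the transition state of the 2-methoxyphenyl member and an Si8-N6 distance of 2.23 Å at the transition state of the 3-(trifluoromethyl)phenyl member.

Next comes bond order. By bond order is meant the Wiberg bond order in the IAO basis, at B3LYP-D3(BJ)/def2-SVP. Which of the two bonds has come further in each member? At the transition state of the 2-methoxyphenyl member, Si8-N6 is less advanced than Si8-C1, and at the transition state of the 3-(trifluoromethyl)phenyl member, Si8-C1 is further along than Si8-N6. Set side by side, the two members are about the same in the share of its change in bond order that Si8-N6 has made and the share of its change in bond order that Si8-C1 has made, all at the transition state. As for the place of the saddle point on the path, the transition state is central in both members.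

Where does the step end? The reaction energy in electronic energy between the reactant and the product, each at its lowest located minimum at ωB97M-V/def2-TZVP//B3LYP-D3(BJ)/def2-SVP in the gas phase for the 2-methoxyphenyl member, 10.8 kcal/mol, and that for the 3-(trifluoromethyl)phenyl member, 10.4 kcal/mol, are about the same.

One question remains: how do the two barriers look at the level used for the geometries? The barrier in electronic energy above the reactant at its lowest located minimum at B3LYP-D3(BJ)/def2-SVP in the gas phase for the 3-(trifluoromethyl)phenyl member, 54.5 kcal/mol, is lower than that for the 2-methoxyphenyl member, 59.2 kcal/mol.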